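`C[N-:9][N+:1]#[C:3]C(F)(F)F.Fc1cc(F)cc(C[C:8]#[CH:7])c1`

Let us draw a ring of five atoms on the board: N9, N1 and C3 come from one molecule, C8 and C7 from the other, and this ring is where we watch the bonds. Here is the reaction as drawn, with those labels on it: `C[N-:9][N+:1]#[C:3]C(F)(F)F.Fc1cc(F)cc(C[C:8]#[CH:7])c1>>C[n:9]1[n:1][c:3](C(F)(F)F)[c:8](Cc2cc(F)cc(F)c2)[cH:7]1`. As drawn, from left to right, this step is a 1,3-dipolar cycloaddition of a nitrile imine to an alkyne.

Let us read the left side slowly. In the charged partner, N9 carries the methyl group and the formal negative charge, N1 carries the formal positive charge, and C3 carries the trifluoromethyl group; N9 is bonded to N1, and N1 and C3 are joined by a triple bond. In the alkyne, C7 and C8 are joined by a triple bond; C7 is the terminal carbon with its hydrogen, and C8 carries a methylene group that links it to a benzene ring with two fluorine atoms.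

On the right the same five atoms make up a ring, with the methyl group still on N9, the trifluoromethyl group on C3, the methylene group on C8 and the hydrogen on C7. Two new bonds have to close that ring: C3-C8 and N9-C7. So C8 ends up bonded to C3, and C7 to N9.

Our numbers need a convention: unless something else is named, an energy here is an electronic energy at B3LYP-D3(BJ)/def2-SVP in the gas phase, and a barrier is counted from the complex of the two partners. Bond orders are Wiberg bond orders in the IAO basis and charges are IAO charges. Three things stay open on our board, and we take them one at a time as we walk from the reactant end toward the product end.

Where on the path does the transition state lie? The transition state comes at 22% of the stretch of the path in which the bonds change. We put a finger on C3 and C8, and on N9 and C7, the pairs that the new bonds join. 22% into the stretch of the path in which the bonds change, the electronic energy at B3LYP-D3(BJ)/def2-SVP in the gas phase stands at 11.6 kcal/mol above the complex of the two partners; C3-C8 is 2.36 Å long (bond order 0.22), N9-C7 is 2.38 Å long (0.20).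

How high is that climb? The climb comes out as a barrier of 11.6 kcal/mol in electronic energy above the complex of the two partners at B3LYP-D3(BJ)/def2-SVP in the gas phase. Beside it we write a barrier of 12.7 kcal/mol in electronic energy above the complex of the two partners at ωB97M-V/def2-TZVP//B3LYP-D3(BJ)/def2-SVP in the gas phase.

How far have the two new bonds come at the transition state? The two forming bonds have made 17% of their change in bond order at the transition state, on average: by that measure (under 40% early, over 60% late) it is early; where it lies on the way, in per cent of the stretch, is another measure. The path has a single stage.

Our eyes now go to the same two pairs once more, C3 with C8 and N9 with C7. 97% into the stretch of the path in which the bonds change, the electronic energy at B3LYP-D3(BJ)/def2-SVP in the gas phase stands at 89.0 kcal/mol below the complex of the two partners; C3-C8 is 1.48 Å long (bond order 1.21), N9-C7 is 1.42 Å long (1.19). At 97% of that stretch the path is not yet at its end: the energy there lies 19.1 kcal/mol above the minimum at the product end of the path. The step as a whole comes with a -108.1 kcal/mol reaction energy in electronic energy between the minima at the two ends of the path at B3LYP-D3(BJ)/def2-SVP in the gas phase.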